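`C[C:8](=O)[C@@:7]1(C)[CH:2]=[CH:1][C:9](C(=O)C(F)(F)F)=[CH:5]1`

C8-C2 forms. C8-C7 breaks. You can read both off this reaction: `C[C:8](=O)[C@@:7]1(C)[CH:2]=[CH:1][C:9](C(=O)C(F)(F)F)=[CH:5]1>>C[C:8](=O)[C@@H:2]1[C:7](C)=[CH:5][C:9](C(=O)C(F)(F)F)=[CH:1]1`. As drawn, from left to right, this step is a [1,5]-sigmatropic shift of an acyl group around a cyclopentadiene ring.

What is the reactant, then? You have a five-membered carbon ring, with C7, C2, C1, C9 and C5 in that order around it. C7 is the one saturated ring carbon. It bears a methyl group and an acetyl group, whose carbonyl carbon is C8, and its ring neighbours are C2 and C5. The ring holds two double bonds, C2-C1 and C9-C5, joined through the single bond C1-C9. C2, C1 and C5 each carry one hydrogen. C9 bears the trifluoroacetyl group, and none of the bonds inside that group is among those that change.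

Where does the acetyl group end up? Look at C2, the ring neighbour of C7 on the side of the C2-C1 double bond. C8 lets go of C7 and attaches to C2, keeping its methyl group and its oxygen. And the double bonds of the ring? C7-C5 rises to a double bond and C1-C9 rises to a double bond, while C2-C1 drops to a single bond and C9-C5 drops to a single bond.

What is new in the product? C2 is now the saturated ring carbon, bearing its hydrogen and the acetyl group, and C7 bears its methyl group on the new C7-C5 double bond.

Barriers from the reactant at its lowest located minimum, in electronic energy, in the gas phase, on geometries optimised at B3LYP-D3(BJ)/def2-SVP. This step's barrier is 25.0 kcal/mol at B3LYP-D3(BJ)/def2-SVP and 27.9 kcal/mol at ωB97M-V/def2-TZVP: it moves by +2.9 kcal/mol. Of its class 136 steps are computed alike: for them that move has a median of +2.2 kcal/mol, and eight of ten lie between 0.0 kcal/mol and +3.3 kcal/mol: this step lies inside that span. In eight of ten or more of these steps the class's median, added to the barrier at B3LYP-D3(BJ)/def2-SVP, gave the barrier at ωB97M-V/def2-TZVP to within 2.2 kcal/mol: on a next step of the class computed alike allow for that much. For this step the sum is 27.2 kcal/mol and the barrier at ωB97M-V/def2-TZVP 27.9 kcal/mol: 0.7 kcal/mol apart, within the allowance; taken as it is, the barrier at B3LYP-D3(BJ)/def2-SVP misses that at ωB97M-V/def2-TZVP by 2.9 kcal/mol; this step is one of the 136 steps counted.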